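I start with the drawing. The first member is the methoxycarbonyloxy one: `COC(=O)O[C:4](=[CH2:9])[CH2:8][O:5][C:7]#[N:2]`. The second is the trifluoromethoxy one: `FC(F)(F)O[C:4](=[CH2:9])[CH2:8][O:5][C:7]#[N:2]`. I read the atoms in order. C4 carries the varied group through an oxygen. C4 is double-bonded to C9. C4 is also bonded to C8. C8 carries O5, and O5 carries the cyano group, C7 and N2.

Now the step as drawn, for the first member: `COC(=O)O[C:4](=[CH2:9])[CH2:8][O:5][C:7]#[N:2]>>COC(=O)O[C:4]([CH2:9][N:2]=[C:7]=[O:5])=[CH2:8]`. N2-C9 forms. O5-C8 breaks. C4-C9 drops to a single bond. C4-C8 rises to a double bond. C7-O5 gains double-bond character. N2-C7 drops from a triple to a double bond. At the transition state the reacting atoms form a ring of six atoms: N2, C7, O5, C8, C4 and C9.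

Where is the change? On C4. That atom is an end of neither N2-C9 nor O5-C8. It stands next to C8 and C9, and those two are ends. I fix that and move on.

The forecaster reasoned that the group would act only through the electronic character of the cyclic transition state. It pictured that transition state as somewhat polarised. It expected the departing oxygen to pull electron density toward the cyanate fragment. It expected C8 and C9 to be left with a touch of positive character. It reasoned that a group on C4 that withdraws electron density would raise the barrier slightly. The forecaster judged trifluoromethoxy to be the stronger inductive acceptor. It thought the methoxycarbonyloxy group less electron-poor. The forecaster expected the methoxycarbonyloxy member to have the lower barrier. It also guessed a figure for the gap.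

The level is ωB97M-V/def2-TZVP//B3LYP-D3(BJ)/def2-SVP in the gas phase and the energies are given in electronic energy, unless something else is named; a barrier is counted from the minimum at the reactant end of the path. On the direction, the blind forecast that the methoxycarbonyloxy member would have the lower barrier holds: the barrier in electronic energy above the minimum at the reactant end of the path at ωB97M-V/def2-TZVP//B3LYP-D3(BJ)/def2-SVP in the gas phase for the methoxycarbonyloxy member, 21.2 kcal/mol, is lower than that for the trifluoromethoxy member, 22.4 kcal/mol. The blind forecast of 1.2 kcal/mol for the gap by which the methoxycarbonyloxy member would lie below the other, both barriers taken in electronic energy above the minimum at the reactant end of the path at ωB97M-V/def2-TZVP//B3LYP-D3(BJ)/def2-SVP in the gas phase, came out exactly right, which counts as a hit. Read from one member to the other, the barrier in electronic energy above the minimum at the reactant end of the path at ωB97M-V/def2-TZVP//B3LYP-D3(BJ)/def2-SVP in the gas phase of the trifluoromethoxy member lies 1.2 kcal/mol above that of the methoxycarbonyloxy member.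

Now I look inside each transition state. The charges are IAO charges and the bond orders are of Wiberg's kind, in the IAO basis, at B3LYP-D3(BJ)/def2-SVP. I ask about the two bonds whose ends flank C4, N2-C9 and O5-C8. In the methoxycarbonyloxy member, O5-C8 is further along than N2-C9 at the transition state of the methoxycarbonyloxy member. Turning to the trifluoromethoxy member, O5-C8 is further along than N2-C9 at the transition state of the trifluoromethoxy member. As for the position on the path, the transition state is early in both members. The two members are about the same in the share of its change in bond order that N2-C9 has made, the share of its change in bond order that O5-C8 has made, the charge on N2, the charge on O5 and the charge on C8, all at the transition state.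

What differs, then? I check C9, the carbon that takes the new bond to N2. The charge on C9 at the transition state of the methoxycarbonyloxy member, -0.17 e, is more positive than that at the transition state of the trifluoromethoxy member, -0.20 e.

Where does the step end? The reaction energy in electronic energy between the minima at the two ends of the path at ωB97M-V/def2-TZVP//B3LYP-D3(BJ)/def2-SVP in the gas phase for the methoxycarbonyloxy member, -27.6 kcal/mol, and that for the trifluoromethoxy member, -27.6 kcal/mol, are about the same.

One more pair of barriers remains, from the level of the geometries. The methoxycarbonyloxy member has a 17.7 kcal/mol barrier in electronic energy above the minimum at the reactant end of the path at B3LYP-D3(BJ)/def2-SVP in the gas phase for the methoxycarbonyloxy member. The trifluoromethoxy member has an 18.2 kcal/mol barrier in electronic energy above the minimum at the reactant end of the path at B3LYP-D3(BJ)/def2-SVP in the gas phase for the trifluoromethoxy member.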